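Every bond stays in place across this step, and both ends carry one drawing: `O=C1C2(CCN(CCC[C@@]3([CH2:3][N:4]([CH2:2]C3)[C:1]([c:5]3[cH:6]cco3)=[O:7])c3cc(c(Cl)cc3)Cl)CC2)N(C2CCCCC2)CN1`. An imidazolidinone ring with a cyclohexyl group on nitrogen shares its spiro carbon with a piperidine ring. The piperidine nitrogen carries a propyl chain that ends at a quaternary carbon of a pyrrolidine ring, and that carbon also holds a dichlorophenyl group. The moving part is C1-N4, which joins the carbonyl carbon C1 to the pyrrolidine nitrogen N4. The step is a rotation around the carbon-nitrogen bond in a tertiary amide. On N4 sit the ring methylenes C2 and C3, C1 holds the carbonyl oxygen O7, and C5 links C1 to the furan ring next to its ring oxygen. Both energies and geometries were taken from the neural network potential OrbMol v2.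

The forecaster noted that the turn swapped C2 and C3 between the sides of O7 and the furan, and it judged start and end nearly equal in energy because both were ring methylene groups. The quaternary centre sat directly on C3 and one carbon further from C2, and it took this to add only a slight bias. It traced the barrier mainly to the lost overlap between the nitrogen lone pair and the carbonyl, and it reasoned that the pyrrolidine ring kept nitrogen nearly planar and donating well, which lifted the barrier slightly above that of open dialkyl amides. The furan, it thought, worked the other way, competing with nitrogen for the carbonyl and pressing against the neighbouring methylene, which destabilised the ground state and brought the barrier down. The electron-withdrawing ring oxygen, in its view, partly offset this by making the carbonyl more demanding. With nothing around the molecule in the gas phase to stabilise the polar ground state, it settled on a moderate barrier through the easier saddle point. There it pictured nitrogen pyramidalising and the partial double bond being lost, with C1-N4 stretching almost to a single-bond length.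

How much does the step cost? Numbers mean gas-phase electronic energy, counted from the starting minimum, if nothing else is said. The computation gives a barrier of 12.9 kcal/mol in electronic energy. The path was traced from a single initial conformer. The guess of 14.5 kcal/mol for the barrier in electronic energy turned out 1.6 kcal/mol too high. The same saddle point carries a free energy barrier of 13.2 kcal/mol at 298 K (low modes after Grimme). Which end lies lower? The end minus the start is 0.8 kcal/mol in electronic energy, too little to call one the lower. In free energy at 298 K, the end minus the start is 0.5 kcal/mol.

How does the amide turn? In the first minimum C2 stands on the side of O7, and in the second minimum C3 does. The torsion O7-C1-N4-C2 is about 0° in the first minimum, 61° at the saddle and about 160° in the second minimum, and in the first minimum the torsion O7-C1-N4-C3 is about -165°, at the saddle point -63°, in the second minimum about 10°. At the transition state both groups on N4 lean toward O7, one on each face of the carbonyl plane.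

What happens to the axis and to the nitrogen? C1-N4 is 1.36 Å in the first minimum, 1.43 Å in the transition structure and 1.36 Å in the second minimum. For the axis at the transition state the forecast was 1.44 Å, 0.01 Å too long. The angle sum at N4 is 358° in the first minimum, about 335° at the transition state and 356° in the second minimum. Only one of the two ways over the top was calculated.

What do the carbonyl and the furan do meanwhile? C1-O7 measures 1.21 Å at the saddle, against 1.22 Å in the first minimum and 1.22 Å in the second minimum. C1-C5 turns as well on the way: the twist about C1-C5 (zero when flat) goes from about 25° in the first minimum to about 0° at the saddle and to about 30° in the second minimum. C1-C5 passes from 1.49 Å in the first minimum to 1.46 Å at the transition state and to 1.49 Å in the second minimum. The potential was built to copy ωB97M-V with def2-TZVPD.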